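Which groups sit on the reacting atoms of `C/[N:6]=[N+:1](\C)[N-:3]C(=O)C(F)F.FC(F)[C:4]#[CH:5]>>C[N:6]1[N:1](C)[N:3](C(=O)C(F)F)[CH:5]=[C:4]1C(F)F`? On the left stands a chain of three nitrogens, N6, N1 and N3. N6 carries a methyl group, N1 in the middle of the chain carries another methyl group, and N3 carries a difluoroacetyl group, bonded through its carbonyl carbon. The carbon next to that carbonyl holds two fluorines and one hydrogen. On the alkyne, C4 carries a difluoromethyl group and C5 carries one hydrogen.

The step drawn here, read from left to right, is a 1,3-dipolar cycloaddition of an azimine to an alkyne.

What does each molecule bring? The azimine `C/[N:6]=[N+:1](\C)[N-:3]C(=O)C(F)F` brings the nitrogen chain. As drawn, N6-N1 is a double bond and N1-N3 a single bond, with a formal positive charge on N1 and a formal negative charge on N3. The alkyne `[CH:5]#[C:4]C(F)F` brings the triple bond C4-C5, with its two carbons as the reacting atoms.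

Which end of the chain goes to which carbon? N6, the end with the methyl group, is joined to C4, the carbon with the difluoromethyl group: N6-C4 forms. N3, the end with the difluoroacetyl group, is joined to C5, the carbon with the hydrogen: N3-C5 forms. These are the two new bonds of the step, and both arise in the same step.

What becomes of the bonds already there? N6-N1 drops to a single bond. C4-C5 drops to a double bond. N1-N3 is drawn as a single bond on both sides of the arrow. No bond breaks in the drawn structures, and the formal charges of the azimine are gone on the right.

What does the product `C[N:6]1[C:4](C(F)F)=[CH:5][N:3](C(=O)C(F)F)[N:1]1C` carry? Its ring runs through N6, N1, N3, C5 and C4 and closes back on N6. Every group stays on the atom that brought it: a methyl group on N6, a methyl group on N1, the difluoroacetyl group on N3, the hydrogen on C5 and the difluoromethyl group on C4. The double bond of the ring is C4-C5.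

What shape do the reacting atoms take on the way there? At the saddle point, N6, N1, N3, C5 and C4 form a ring of five atoms.

Energies are electronic, at B3LYP-D3(BJ)/def2-SVP in the gas phase, counted from the complex of the two partners; how far a bond has come means the share made of its change in Wiberg bond order between the path's two ends. This step's barrier is 13.9 kcal/mol and its reaction energy -51.9 kcal/mol. The saddle point in numbers: N6-C4 2.20 Å (bond order 0.32) and N3-C5 2.09 Å (bond order 0.34).

The 158 steps of its class, computed alike, have a median of 30% for how far the two forming bonds have come at the saddle point, and eight of ten lie between 28% and 32%; here it is 31% on the mean: this step lies at the upper edge of that span. Up to a reaction energy of -51.5 kcal/mol, their median, these steps make up the more downhill half, with saddle points at a median of 29%; the other half at 30%: in this class the two halves do not part clearly; this step is of the more downhill half. Three classes, computed alike and ordered by their median reaction energies, each with that median and, behind it, the median of how far the bonds have come at its saddle points: this step's class, 158 steps: -51.5 kcal/mol, 30%; a 1,3-dipolar cycloaddition of a sulfine (a thiocarbonyl oxide) to an alkene, 299 steps: -30.6 kcal/mol, 37%; an electrocyclic ring opening of a cyclobutene, 210 steps: -9.5 kcal/mol, 45%. At the more reliable ωB97M-V/def2-TZVP the median reaction energy for the 1,3-dipolar cycloaddition of a sulfine to an alkene would be about -27 kcal/mol in place of -30.6 kcal/mol.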